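The step as drawn: `C(Cc1ccc(cc1)OC)[C@@H:1]([CH2:5][C@H](O)c1noc(-c2ccccc2)c1)[O:9][C:3](C)=[O:8]>>c1(ccc(cc1)CC/[CH:1]=[CH:5]/[C@H](O)c1noc(-c2ccccc2)c1)OC.C[C:3](=[O:9])[OH:8]`.

The forecaster pictured O8 reaching back to C5 for its hydrogen in a single cyclic transition state. It reasoned that C1-O9 cleavage would be more advanced than the proton transfer. C1 should carry appreciable positive charge, and the departing acetate unit should carry negative charge.

How high should the barrier be? The forecaster reasoned that a secondary carbon with an alkyl chain would give that charge moderate stabilisation. It thought the anisyl ring would contribute little because it could not conjugate with C1. The hydroxyl group and the isoxazole ring should make the hydrogen on C5 slightly more acidic. Their inductive withdrawal should also slightly disfavour positive charge at C1, and the forecaster judged that the two effects would largely cancel. A weak contact from the hydroxyl group to the acetate carbonyl might stabilise the reactant and tie up O8, and that could add to the barrier. The forecaster concluded with one figure for the barrier.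

Where should H5 sit at the transition state? The forecaster pictured H5 roughly central between C5 and O8. It reasoned that O8 would be a strong acceptor once the acetate was largely formed, so the transfer should be fairly advanced. The forecaster concluded with one length for each of the two bonds to H5.

The drawing shows a loss of acetic acid from an acetate.

Both energies and geometries stem from OrbMol v2 (a neural network potential). The potential stands in for ωB97M-V/def2-TZVPD. A small network taught on similar steps at the potential's target DFT level corrected each electronic energy.

Barriers count from the minimum on the reactant side, as gas-phase electronic energy.

What, then, is the height of the barrier? The calculation returns a 45.5 kcal/mol barrier. The blind forecast of 47.0 kcal/mol for the barrier ended up 1.5 kcal/mol too high. The path began from one starting conformer.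

How do the two sides of the step compare in energy? This step carries a reaction energy that comes to 9.0 kcal/mol from start to end of the path, where the products lie together as one complex.

What becomes of the bond to the acetate oxygen? The optimised structures show C1-O9 of length 1.45 Å at the start of the path and a C1-O9 distance of 2.12 Å at the transition state.

The Wiberg bond orders were taken from GFN2-xTB. Around C3 stand a bond order of 1.50 for O9-C3 at the saddle point and a bond order of 1.40 for C3-O8. The carbon frame shows a bond order of 1.35 for C1-C5 next to a bond order of 0.26 for C1-O9. H5 carries a bond order of 0.53 for C5-H5 and a bond order of 0.27 for O8-H5.

And the two lengths to H5? On the C5 side the computed structures give C5-H5 measuring 1.09 Å at the start of the path and a C5-H5 distance of 1.25 Å at the saddle point. The guess of 1.31 Å for C5-H5 ended up 0.06 Å too long. On the O8 side stand an O8-H5 distance of 0.98 Å at the path's product end and an O8-H5 distance of 1.43 Å in the transition state. The guess of 1.29 Å for O8-H5 was 0.14 Å too short. The electronic energies hold no zero-point energy, and a hydrogen moves in this step. Not drawn is a hydrogen bond at the saddle point and at the end, from a hydroxyl hydrogen to O8.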